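`FC(F)(F)[C:3]([CH:9]=[CH2:6])=[CH2:2].C[C:7]([N+](=O)[O-])=[CH2:1]`

The trifluoromethyl group sits directly on C3, an inner carbon of the diene `FC(F)(F)[C:3]([CH:9]=[CH2:6])=[CH2:2]`, and the nitro group and a methyl group both sit directly on C7 of the alkene `C[C:7]([N+](=O)[O-])=[CH2:1]`. The other reacting atoms bear hydrogen alone: C2 and C6 are the two methylene ends of the diene, C9 is its other inner carbon and bears one hydrogen, and C1 is the methylene end of the alkene. C7 bears no hydrogen at all. The trifluoromethyl group therefore stands next to C2 and C9, and the nitro and methyl groups stand next to C1.

Two new carbon-carbon bonds form, C6-C7 and C2-C1, and they join the two ends of the diene to the two carbons of the alkene. C3-C2, C6-C9 and C7-C1 each drop to a single bond, and C9-C3 rises to a double bond. No bond breaks outright, and every atom of both molecules ends up in the product.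

The product `C[C@:7]1([N+](=O)[O-])[CH2:6][CH:9]=[C:3](C(F)(F)F)[CH2:2][CH2:1]1` is a cyclohexene, with a ring of six carbons that runs C7, C6, C9, C3, C2, C1 and back to C7. The trifluoromethyl group stays on C3, now an alkene carbon of the ring, and C9 keeps its one hydrogen. The nitro and methyl groups both stay on C7, which now has four different neighbours: nitro, methyl, C6 and C1. It is drawn as one single hand. C6, C2 and C1 are the methylene groups of the ring. Two carbons lie between C3 and C7 on each side of the ring: C9 and C6 on one, C2 and C1 on the other.

38 reactions that we have computed ourselves make up a card of this reaction's class: each, as drawn, a Diels-Alder reaction, each with a path that joins its two ends; all of them are computed here along the path that puts the dienophile's carbonyl, cyano or nitro group exo (away from the diene's inner carbons) and places the carbon that bears it 1,4 to the diene's substituted carbon on the new ring, and pair a 2-substituted open-chain diene with a 1,1-disubstituted alkene. The level is ωB97M-V/def2-TZVP//B3LYP-D3(BJ)/def2-SVP in the gas phase, the energies are electronic, and a barrier counts from the separated molecules. The card's barriers have a median of 16.8 kcal/mol; eight of ten lie between 14.9 kcal/mol and 18.5 kcal/mol. With each member left out in turn, the median of the others misses its barrier by 1.4 kcal/mol on the mean and comes within two kcal/mol for 82% of them. The card's estimate for this reaction, made without it, comes to 17.0 kcal/mol. Its calculated barrier is 16.1 kcal/mol. This barrier lies inside the span in which eight of ten of the card's barriers lie. At 0.9 kcal/mol too high, the estimate's miss is about as large as the card's mean error of 1.4 kcal/mol. At the saddle point, C6-C7: between 2.51 Å and 2.79 Å in eight of ten of the card's reactions, 2.62 Å by the card's estimate, 2.48 Å in the calculation; C2-C1: between 1.99 Å and 2.09 Å in eight of ten of the card's reactions, 2.03 Å by the card's estimate, 2.09 Å in the calculation. By how far its bonds have changed, this is an early transition state.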